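How far, and which way, does the barrier of this step move between two kinds of calculation, and what do I allow for on the next step of its kind?

Good question, and the answer starts from the drawing. In the reaction as drawn, `C[C:1](C)=[NH:7].CO[C:9](=O)[O:6]C>>CO[C:9](=O)[NH:7][C:1](C)(C)[O:6]C`, two methyl groups sit on C1 and one hydrogen on N7, while C9 carries a carbonyl oxygen and two methoxy groups, with O6 in one of them. The bonds that change in this step: a carbon-nitrogen bond forms, a carbon-oxygen bond forms, a carbon-oxygen bond breaks and a carbon-nitrogen double bond becomes a single bond; the members of its class, steps that start from two molecules, drawn from a public data set and recomputed here, share this pattern. Of a structure only the changing bonds, and which of them have an atom in common, decide on membership; 10 non-hydrogen atoms is the largest member's size.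

Now take the step slowly. The first reactant, `C[C:1](C)=[NH:7]`, is the imine of acetone, and the second, `CO[C:9](=O)[O:6]C`, is dimethyl carbonate. C9 is a carbon bonded to three oxygens. Two molecules meet, and one molecule comes out. Between the two reactants, N7-C9 forms and C1-O6 forms. C9-O6 breaks, which takes the methoxy group of O6 off C9, and C1-N7 drops to a single bond. At the saddle point, C1, N7, C9 and O6 form a ring of four atoms. The product, `CO[C:9](=O)[NH:7][C:1](C)(C)[O:6]C`, is new in its bonds N7-C9 and C1-O6: C1 now bears a methoxy group beside its nitrogen, and N7 now bears the carbonyl carbon C9, which makes that end of the molecule a carbamate.

Geometries from B3LYP-D3(BJ)/def2-SVP; on them electronic energies in the gas phase, barriers from the separated molecules. The barrier of this step: 36.6 kcal/mol at B3LYP-D3(BJ)/def2-SVP; 42.9 kcal/mol at ωB97M-V/def2-TZVP; the move, +6.3 kcal/mol. Of its class 70 steps are computed alike: for them that move has a median of +4.3 kcal/mol, and eight of ten lie between +2.3 kcal/mol and +7.9 kcal/mol: this step lies inside that span. For a next step computed alike expect the barrier at ωB97M-V/def2-TZVP within 3.6 kcal/mol of its barrier at B3LYP-D3(BJ)/def2-SVP plus the class's median: eight of ten or more of the counted steps lay inside. This step's own two misses: 6.3 kcal/mol with nothing added, 2.0 kcal/mol with the median added (40.9 kcal/mol against 42.9 kcal/mol); the second is within the allowance. This step belongs to the 70 steps counted.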